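A: On seeing `C[C:8](=[CH2:2])[CH2:5][O:7][S@:6](C)=O>>C[C:8]([CH2:2][S@@:6](C)(=O)=[O:7])=[CH2:5]`, the forecaster thought of the lone pair on S6 reaching for C2. The step drawn here, read from left to right, is a [2,3] rearrangement of an allyl sulfinate to an allyl sulfone.

B: What must change in the drawing?

A: C2-S6 forms and C5-O7 breaks. C8-C5 rises to a double bond, C2-C8 drops to a single bond and O7-S6 rises to a double bond. The atoms C2, C8, C5, O7 and S6 make a ring of five atoms at the transition state.

B: What did that suggest about the look of the transition state?

A: The forecaster reasoned that the sulfone should lie well below the sulfinate in energy. It argued that this driving force should pull the transition state to the reactant side. It thought that the carbon-oxygen bond would have to stretch a long way before sulfur could commit to carbon. The forecaster concluded that the transition state would be central.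

B: And the barrier and the distances?

A: The forecaster judged the barrier from the kind of process: a neutral cyclic shift with a second-row atom in it. It reasoned that the methyl group on C8 would help sulfur reach C2 and lower the barrier slightly. The forecaster assumed long bonds at sulfur. It guessed a distance for C2-S6 and one for C5-O7 from that.

B: Start with the geometry. Where does the breaking bond go?

A: The calculation locates a saddle point with a single imaginary frequency of 329i cm-1. The reactant has a C5-O7 distance of 1.43 Å at the reactant end of the path, and the saddle point has a C5-O7 distance of 2.10 Å at the transition state. The forecast of 2.02 Å for C5-O7 was 0.08 Å too short, which counts as a hit.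

B: And the forming bond?

A: The path ends with a C2-S6 distance of 1.84 Å at the product end of the path. At the saddle point sulfur sits at a C2-S6 distance of 2.55 Å at the transition state. On the sulfur-carbon distance, the forecast of 2.50 Å for C2-S6 was 0.05 Å too short, which counts as a hit.

B: Next, the bonding around the ring?

A: For the bonding, charges are IAO charges and bond orders are Wiberg bond orders in the IAO basis, at B3LYP-D3(BJ)/def2-SVP. At the saddle point the calculation has a bond order of 0.22 for C2-S6 at the transition state and a bond order of 0.34 for C5-O7. The other ring bonds show a bond order of 1.41 for C8-C5, a bond order of 1.02 for O7-S6 and a bond order of 1.48 for C2-C8.

B: Where does that put each of the two main bonds?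

A: C2-S6 stands at 29% of its change in bond order, and C5-O7 stands at 64% of its change in bond order. Of the stretching of the two forming and breaking bonds in the imaginary mode, C5-O7 makes up 83%.

B: And on average?

A: The two forming and breaking bonds have made 46% of their change in bond order on average at the transition state, with a synchronicity of 0.62 at the transition state. Regarding where the saddle point sits, the blind forecast that the transition state would be central holds: this is a central transition state.

B: What do the charges on the sulfur-oxygen link look like?

A: The reactant end has O7 with a charge of -0.58 e at the reactant end of the path and S6 with a charge of 1.24 e. At the saddle point the two atoms carry O7 with a charge of -0.76 e at the transition state and S6 with a charge of 1.44 e.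

B: That leaves the energies, the whole step and then the climb.

A: The level is ωB97M-V/def2-TZVP//B3LYP-D3(BJ)/def2-SVP in the gas phase and the energies are given in electronic energy, unless something else is named; a barrier is counted from the minimum at the reactant end of the path. The step as a whole comes with a -10.5 kcal/mol reaction energy in electronic energy between the minima at the two ends of the path at ωB97M-V/def2-TZVP//B3LYP-D3(BJ)/def2-SVP in the gas phase. The reactant faces a barrier in electronic energy above the minimum at the reactant end of the path at ωB97M-V/def2-TZVP//B3LYP-D3(BJ)/def2-SVP in the gas phase that comes to 38.1 kcal/mol. The blind forecast of 27.0 kcal/mol for the barrier in electronic energy above the minimum at the reactant end of the path at ωB97M-V/def2-TZVP//B3LYP-D3(BJ)/def2-SVP in the gas phase was 11.1 kcal/mol too low.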